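Notes to self, on what "the barrier" means for this step. Start with the drawing: `CC[n:7]1[n:2][c:8](-c2cc(F)cc(F)c2)[o:9][c:3]1=O>>CC[N-:7][N+:2]#[C:8]c1cc(F)cc(F)c1.O=[C:3]=[O:9]`. The molecule on the left is a five-membered ring. N7 carries an ethyl group, C8 carries a phenyl ring with two fluorines, and C3 carries the carbonyl oxygen. O9 sits between C8 and C3, and N2 sits between N7 and C8. Two bonds break, C8-O9 and N7-C3. C3 leaves with O9 and its carbonyl oxygen as carbon dioxide. The other fragment is an open chain, with C8-N2 drawn as a triple bond, a formal plus on N2 and a formal minus on N7.

The step drawn here, read from left to right, is a loss of carbon dioxide from a 1,3,4-oxadiazol-2(3H)-one to a nitrile imine.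

How high is the saddle point between these two ends? How many numbers can fairly be called its barrier, and what separates them? From which zero is the count made? Where does the step end up?

Before any energy, the convention for these notes: read every energy as electronic energy at ωB97M-V/def2-TZVP on geometries from B3LYP-D3(BJ)/def2-SVP in the gas phase unless the sentence names something else, and every barrier as measured from the reactant at its lowest located minimum.

The bare electronic energy comes first, and the calculation finds a barrier of 62.3 kcal/mol above the reactant at its lowest located minimum, in electronic energy at ωB97M-V/def2-TZVP//B3LYP-D3(BJ)/def2-SVP in the gas phase. Next comes zero-point energy, with a barrier of 59.2 kcal/mol above the reactant at its lowest located minimum, in electronic energy with zero-point energy at ωB97M-V/def2-TZVP//B3LYP-D3(BJ)/def2-SVP in the gas phase. Enthalpy is the following kind, and here the step shows a barrier of 59.9 kcal/mol above the reactant at its lowest located minimum, in enthalpy at ωB97M-V/def2-TZVP//B3LYP-D3(BJ)/def2-SVP in the gas phase.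

The free energy of activation is the difference in standard-state Gibbs free energy between the transition state and the reactant, the quantity that enters the exponent of the rate constant in transition-state theory. For this saddle point the calculation has a barrier of 57.6 kcal/mol above the reactant at its lowest located minimum, in free energy (harmonic, 1 atm) at ωB97M-V/def2-TZVP//B3LYP-D3(BJ)/def2-SVP in the gas phase.

That number treats every low mode as harmonic. The other treatment of those modes yields a barrier of 58.3 kcal/mol above the reactant at its lowest located minimum, in free energy (low modes after Grimme, 1 atm) at ωB97M-V/def2-TZVP//B3LYP-D3(BJ)/def2-SVP in the gas phase.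

The standard state is the remaining switch. Harmonic free energy on the other standard state comes out as a barrier of 57.6 kcal/mol above the reactant at its lowest located minimum, in free energy (harmonic, 1 M) at ωB97M-V/def2-TZVP//B3LYP-D3(BJ)/def2-SVP in the gas phase. With the Grimme treatment on that same state, the step has a barrier of 58.3 kcal/mol above the reactant at its lowest located minimum, in free energy (low modes after Grimme, 1 M) at ωB97M-V/def2-TZVP//B3LYP-D3(BJ)/def2-SVP in the gas phase.

Then the zero of the count. This step has one reactant molecule. The minimum at the reactant end of the path is a starting point of its own, and counted from it the step has a barrier of 62.3 kcal/mol above the minimum at the reactant end of the path, in electronic energy at ωB97M-V/def2-TZVP//B3LYP-D3(BJ)/def2-SVP in the gas phase.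

Finally, where the step leads.

The step has a 49.1 kcal/mol reaction energy between the minima at the two ends of the path, in electronic energy at ωB97M-V/def2-TZVP//B3LYP-D3(BJ)/def2-SVP in the gas phase.

The same step shows a 42.7 kcal/mol reaction energy between the minima at the two ends of the path, in electronic energy at B3LYP-D3(BJ)/def2-SVP in the gas phase.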